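`CO[C:5]1=[CH:1][CH2:4][CH:3]=[C:11](C)[CH2:7]1`

Bonds in play: H4-H7 to make, H4-C4 and C7-H7 to break, in `CO[C:5]1=[CH:1][CH2:4][CH:3]=[C:11](C)[CH2:7]1>>CO[c:5]1[cH:1][cH:4][cH:3][c:11](C)[cH:7]1.[H][H]`. As drawn, from left to right, this step is a loss of dihydrogen from a cyclohexa-1,4-diene to an arene. H4-H7 is the one new bond, and it makes up the small product, dihydrogen `[H][H]`. H4-C4 and C7-H7 are gone on the product side, one from each of two ring carbons. The reactant `CO[C:5]1=[CH:1][CH2:4][CH:3]=[C:11](C)[CH2:7]1` is a six-membered carbon ring with two ring double bonds, C1-C5 and C11-C3. C4 and C7 are its two methylene carbons, each bearing two hydrogens, of which the notation names one. C4 sits between C1 and C3, each carrying one hydrogen. C7 sits between C5, which bears the methoxy group, and C11, which bears the methyl group. The large product `CO[c:5]1[cH:1][cH:4][cH:3][c:11](C)[cH:7]1` is the arene, a benzene ring in which C4 and C7 each carry one hydrogen. The geometries come from B3LYP-D3(BJ)/def2-SVP and stay the same at both levels; by reaction energy is meant the difference between the separate, relaxed molecules of the two sides; the comparison is of electronic energies in the gas phase. At B3LYP-D3(BJ)/def2-SVP this step's reaction energy is 1.9 kcal/mol; at B3LYP-D3(BJ)/def2-TZVP it is 0.1 kcal/mol: a shift of -1.8 kcal/mol. Over 117 counted steps of this class, the median shift is -1.9 kcal/mol and eight of ten fall between -2.1 kcal/mol and -1.6 kcal/mol; among those counted, this step lies inside that span. For a further step in this class, the estimate of the reaction energy at B3LYP-D3(BJ)/def2-TZVP is the value at B3LYP-D3(BJ)/def2-SVP less 1.9 kcal/mol, usually to within 0.3 kcal/mol, as far as that span reaches from the median; what the margin covers is the shift's spread among the counted steps, not the error of either level. This step by the rule: 1.9 kcal/mol less 1.9 kcal/mol comes to 0.0 kcal/mol, where B3LYP-D3(BJ)/def2-TZVP gives 0.1 kcal/mol, 0.1 kcal/mol away, inside the margin.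

How often such an estimate holds was counted on some computed cases of the class; for further cases it may hold less often.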